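The forecaster's first thought on seeing the structures was of the atoms that would have to meet. The reaction as drawn is `O=S(=O)(c1ccccc1)[CH:4]=[N+:8]=[N-:2].FC(F)[C:1]#[CH:9]>>O=S(=O)(c1ccccc1)[C@@H:4]1[N:8]=[N:2][CH:9]=[C:1]1C(F)F`.

The step drawn here, read from left to right, is a 1,3-dipolar cycloaddition of a diazo compound to an alkyne. Partner A is `[N-:2]=[N+:8]=[CH:4]S(=O)(=O)c1ccccc1`, which bears N2, C4 and N8, and partner B is `[CH:9]#[C:1]C(F)F`, which bears C1 and C9. C4 carries one hydrogen and the sulfonyl group, and it is bonded to N8, which is bonded in turn to N2. C1 carries the difluoromethyl group, while C9 carries a hydrogen. C4-C1 and N2-C9 are the two bonds that form, C4-N8 drops to a single bond, and C1-C9 drops from a triple to a double bond. The ring drawn in the product has five atoms: C4, N8, N2, C9 and C1.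

The forecaster reasoned that the sulfonyl group would pull electron density from C4 and weaken its nucleophilic character. It reasoned that the difluoromethyl group should make the alkyne electron-poor as well. Neither partner would then be a good donor for the other. The forecaster argued that joining C4 to the substituted carbon C1 would bring the sulfonyl and difluoromethyl groups close and cost the more natural polar pairing. It concluded that the barrier would lie above that of a matched cycloaddition.

The same reading was carried over to the two forming bonds. The forecaster expected N2-C9 to be the more advanced bond, because the terminal nitrogen would approach an open carbon. C4-C1 should stay long, since it would join two substituted centres. The forecaster judged that the strong exothermic drive would pull the saddle toward the reactants. It reasoned that the electron-poor pairing would push the saddle back toward the product. The forecaster concluded that the transition state would be central.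

In the calculation, the path runs in one stage. The opening question is how long the two forming contacts are at the saddle point. The optimised structure has C4-C1 at 2.24 Å at the transition state. The forecast of 2.45 Å for C4-C1 came out 0.21 Å too long. For the other forming bond it has N2-C9 at 2.33 Å. The forecast of 2.15 Å for N2-C9 came out 0.18 Å too short. The ring of the product has C4-C1 at 1.48 Å at the product end of the path and N2-C9 at 1.42 Å.

How far has the electronic structure moved by the saddle point? Charges are IAO charges and bond orders are Wiberg bond orders in the IAO basis, at B3LYP-D3(BJ)/def2-SVP. Between the two molecules, partner A has given up 0.10 e of charge at the transition state, and partner B has taken up 0.10 e of charge at the transition state. Turning to the bonds, the bond order of C4-C1 at the transition state, 0.29, and that of N2-C9, 0.26, are about the same. Among the bonds already present in the reactants, the structure has a bond order of 1.30 for C4-N8 at the transition state, a bond order of 2.57 for C1-C9 and a bond order of 2.29 for N2-N8. C4-C1 has covered 28% of the way to its product bond order, and N2-C9 has covered 23% of the way to its product bond order. On average the two forming bonds stand at 26% of their change in bond order. The calculation assigns a synchronicity of 0.91 at the transition state. The blind forecast that the transition state would be central does not hold: the saddle point is early.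

What remains is the energy of the step. Barriers are counted from the separated molecules; unless something else is named they are given in enthalpy, in the gas phase, at ωB97M-V/def2-TZVP//B3LYP-D3(BJ)/def2-SVP. The energy of the saddle point can be split into what each molecule pays to change shape and what their contact returns. The 18.8 kcal/mol of electronic energy to distort partner A, the 8.8 kcal/mol of electronic energy to distort partner B and the electronic interaction energy of -19.6 kcal/mol between them add up to the barrier of 8.0 kcal/mol in electronic energy above the separated molecules at B3LYP-D3(BJ)/def2-SVP in the gas phase. The electronic distortion energy of partner A at B3LYP-D3(BJ)/def2-SVP in the gas phase, 18.8 kcal/mol, is larger than that of partner B, 8.8 kcal/mol. Across the whole step, the calculation arrives at a -55.5 kcal/mol reaction energy in enthalpy between the separate, relaxed molecules of the two sides at ωB97M-V/def2-TZVP//B3LYP-D3(BJ)/def2-SVP in the gas phase. The climb to the saddle point comes to a barrier of 15.0 kcal/mol in enthalpy above the separated molecules at ωB97M-V/def2-TZVP//B3LYP-D3(BJ)/def2-SVP in the gas phase. The blind forecast of 22.0 kcal/mol for the barrier in enthalpy above the separated molecules at ωB97M-V/def2-TZVP//B3LYP-D3(BJ)/def2-SVP in the gas phase came out 7.0 kcal/mol too high.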